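Which bonds, by their atom labels, have to be made and broken in `C=[C:9](OC(N)=O)[C:5](=O)[CH3:1]>>O=[C:5]=[CH2:1].C=[CH:9]OC(N)=O`, and what does the barrier of this step come to?

In this step, as in every member of its class, a carbon-hydrogen bond forms, a carbon-carbon bond breaks, a carbon-hydrogen bond breaks and a carbon-carbon single bond becomes a double bond; the members are steps that start from one molecule, all from two public data sets and recomputed here. The sorting looks at the changing bonds and at which of them share an atom, at nothing beyond in the molecule; the members hold up to 10 non-hydrogen atoms.

C9-H1 has to form, and C1-H1 and C9-C5 have to break, while C1-C5 rises to a double bond. The reactant is a methyl ketone with an alkene carbon on its carbonyl group. C5 is the carbonyl carbon: it bears its oxygen by a double bond, the methyl carbon C1 on one side and the alkene carbon C9 on the other. C1 carries three hydrogens, and H1 is one of them. C9 bears a terminal methylene group by a double bond and also the oxygen of a carbamate group, whose carbonyl carbon carries an amino group. At the saddle point the reacting atoms C1, C5, C9 and H1 form a ring of four atoms. The step splits the one molecule into two. One product is ketene, new in which are the double bond between C5 and C1 and a C1 with two hydrogens. The other is a vinyl carbamate, and new in it is the former H1 on C9, in the place where C5 stood.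

Electronic energies in the gas phase, barriers from the minimum at the reactant end of the path; both levels on geometries from B3LYP-D3(BJ)/def2-SVP. Between B3LYP/def2-SVP and B3LYP-D3(BJ)/def2-SVP this step's barrier moves by -0.4 kcal/mol: from 82.1 kcal/mol to 81.7 kcal/mol. Of its class 309 steps are computed alike: for them that move has a median of -0.2 kcal/mol, and eight of ten lie between -0.6 kcal/mol and +0.3 kcal/mol: this step lies inside that span. In the median the class hardly moves, by -0.2 kcal/mol: what matters is the allowance; for a next step computed alike expect the barrier at B3LYP-D3(BJ)/def2-SVP within 0.5 kcal/mol of its barrier at B3LYP/def2-SVP plus the class's median: of the steps counted, eight of ten or more bear that out. With nothing added this step's barrier at B3LYP/def2-SVP lies 0.4 kcal/mol from the one at B3LYP-D3(BJ)/def2-SVP; the class's median brings it to 81.9 kcal/mol, which is 0.2 kcal/mol off: within the allowance. This step is itself among the 309 steps counted.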